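Start with what you can read off the drawing, the groups on and next to the reacting atoms: `C/[N:7]=[C:4](CC#N)/[CH:3]=[C:5](/C)[O:8][C:9](C)=O>>C[N:7](/[C:4](CC#N)=[CH:3]\[C:5](C)=[O:8])[C:9](C)=O`. As drawn, from left to right, this step is a 1,5-shift of an acyl group from oxygen to nitrogen. What does the reactant carry? C9 is the carbonyl carbon of an acetyl group: it bears a methyl group and a carbonyl oxygen, and it is bonded to O8. O8 sits on C5, which also bears a methyl group and is double-bonded to C3. C3 bears one hydrogen and is joined to C4. C4 bears a cyanomethyl group and is double-bonded to N7, and N7 bears a methyl group. Which bonds change? N7-C9 forms and O8-C9 breaks. Along the chain, N7-C4 drops to a single bond, C4-C3 rises to a double bond, C3-C5 drops to a single bond and C5-O8 rises to a double bond. What do you get? An amide at N7, which now bears the acetyl group beside its methyl group, and a ketone at C5, with O8 as its carbonyl oxygen. Barriers from the reactant at its lowest located minimum, in electronic energy, in the gas phase, on geometries optimised at B3LYP-D3(BJ)/def2-SVP. From B3LYP-D3(BJ)/def2-SVP to B3LYP-D3(BJ)/def2-TZVP this step's barrier goes from 8.5 kcal/mol to 9.8 kcal/mol: by +1.3 kcal/mol. In its class, 146 steps computed alike, the same change comes to +2.0 kcal/mol in the median and to between +0.8 kcal/mol and +2.7 kcal/mol in eight of ten: this step lies inside that span. For a next step of this class computed alike, add the class's median to its barrier at B3LYP-D3(BJ)/def2-SVP and allow 1.2 kcal/mol either way for the barrier at B3LYP-D3(BJ)/def2-TZVP: the sum lay that near in eight of ten or more of the steps counted. With nothing added this step's barriers at B3LYP-D3(BJ)/def2-SVP and at B3LYP-D3(BJ)/def2-TZVP lie 1.3 kcal/mol apart; the sum with the median, 10.5 kcal/mol, is 0.7 kcal/mol off, within the allowance. This step belongs to the 146 steps counted.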